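The question is how high the barrier of the step `C[C:2](=O)[C@@:4]1(C)[CH:7]=[CH:8][C:9](c2ccccc2F)=[CH:5]1>>C[C:2](=O)[C@H:5]1[C:4](C)=[CH:7][CH:8]=[C:9]1c1ccccc1F` lies, and how that number depends on where the count starts, on the level and on the medium.

In the reactant the ring carbon C4 carries a methyl group and the acetyl group, whose carbonyl carbon is C2. Its ring neighbour C5 bears one hydrogen and is doubly bonded to C9, and C9 carries the fluorophenyl group. C7 and C8 form the second double bond of the five-membered ring. C2-C4 breaks and C2-C5 forms in the same step. C4-C7 and C9-C8 rise to double bonds, and C5-C9 and C8-C7 drop to single bonds. In the product C5 carries the acetyl group and one hydrogen, and the methyl group stands on the alkene carbon C4. As drawn, from left to right, this step is a [1,5]-sigmatropic shift of an acyl group around a cyclopentadiene ring.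

The forecaster reasoned that the carbonyl would take part in the shift and that the barrier would lie beneath those of alkyl and hydrogen shifts. The forecaster thought that the bond reorganisation at the transition state would still cost energy. The forecaster reasoned that the methyl group on an alkene carbon would stabilise the product by substitution. It expected nothing obvious to be lost and judged the step to be downhill.

Now for the height of the climb. Energies are given in electronic energy at ωB97M-V/def2-TZVP//B3LYP-D3(BJ)/def2-SVP in the gas phase, unless something else is named, and a barrier is counted from the reactant at its lowest located minimum. The calculation finds a 20.6 kcal/mol barrier in electronic energy above the reactant at its lowest located minimum at ωB97M-V/def2-TZVP//B3LYP-D3(BJ)/def2-SVP in the gas phase. The blind forecast of 26.0 kcal/mol for the barrier in electronic energy above the reactant at its lowest located minimum at ωB97M-V/def2-TZVP//B3LYP-D3(BJ)/def2-SVP in the gas phase came out 5.4 kcal/mol too high.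

The count can begin at another point as well, and then the same saddle point carries a 20.5 kcal/mol barrier in electronic energy above the minimum at the reactant end of the path at ωB97M-V/def2-TZVP//B3LYP-D3(BJ)/def2-SVP in the gas phase.

Next comes the method. On the geometries optimised at B3LYP-D3(BJ)/def2-SVP, the saddle point's and those of the minima on both sides, the barrier in electronic energy above the reactant at its lowest located minimum in the gas phase comes to 17.5 kcal/mol at B3LYP-D3(BJ)/def2-SVP, 18.7 kcal/mol at M06-2X/def2-TZVP, 16.1 kcal/mol at PBE0-D3(BJ)/def2-SVP, 19.6 kcal/mol at ωB97X-D/def2-SVP and 20.6 kcal/mol at ωB97M-V/def2-TZVP. Three of these levels can each be set against the one that supplied the geometries. Set against B3LYP-D3(BJ)/def2-SVP, M06-2X/def2-TZVP//B3LYP-D3(BJ)/def2-SVP raises the barrier, counted from the reactant at its lowest located minimum, by 1.2 kcal/mol, both in electronic energy in the gas phase. Set against B3LYP-D3(BJ)/def2-SVP, ωB97X-D/def2-SVP//B3LYP-D3(BJ)/def2-SVP raises the barrier, counted from the reactant at its lowest located minimum, by 2.1 kcal/mol, both in electronic energy in the gas phase. In the other direction, set against B3LYP-D3(BJ)/def2-SVP, PBE0-D3(BJ)/def2-SVP//B3LYP-D3(BJ)/def2-SVP lowers the barrier, counted from the reactant at its lowest located minimum, by 1.5 kcal/mol, both in electronic energy in the gas phase.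

The medium comes last, with two continuum models for each of two solvents. For the first solvent, going from the gas phase to the SMD (solvation model based on density) continuum model of toluene at B3LYP-D3(BJ)/def2-SVP, in electronic energy, moves the barrier, counted from the reactant at its lowest located minimum, by 0.3 kcal/mol, which counts as about the same, and going from the gas phase to a conductor-like polarizable continuum model of toluene at B3LYP-D3(BJ)/def2-SVP, in electronic energy, moves the barrier, counted from the reactant at its lowest located minimum, by 0.5 kcal/mol, which counts as about the same. For the second, going from the gas phase to the SMD (solvation model based on density) continuum model of acetonitrile at B3LYP-D3(BJ)/def2-SVP, in electronic energy, moves the barrier, counted from the reactant at its lowest located minimum, by 0.7 kcal/mol, which counts as about the same, and going from the gas phase to a conductor-like polarizable continuum model of acetonitrile at B3LYP-D3(BJ)/def2-SVP, in electronic energy, moves the barrier, counted from the reactant at its lowest located minimum, by 0.8 kcal/mol, which counts as about the same.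

What remains is where the step leads. The calculation yields a reaction energy in electronic energy between the minima at the two ends of the path at ωB97M-V/def2-TZVP//B3LYP-D3(BJ)/def2-SVP in the gas phase that comes to -3.4 kcal/mol. The step also shows a reaction energy in electronic energy between the separate, relaxed molecules of the two sides at ωB97M-V/def2-TZVP//B3LYP-D3(BJ)/def2-SVP in the gas phase that comes to -4.7 kcal/mol. Next comes a reaction energy in electronic energy between the minima at the two ends of the path at B3LYP-D3(BJ)/def2-SVP in the gas phase that comes to -5.5 kcal/mol. The blind forecast of -4.0 kcal/mol for the reaction energy in electronic energy between the separate, relaxed molecules of the two sides at ωB97M-V/def2-TZVP//B3LYP-D3(BJ)/def2-SVP in the gas phase came out 0.7 kcal/mol too high, which counts as a hit.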